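The case is the addition of `CC(C)C#[N+][O-]` to `C/C=C/OC`, written with labels as `CC(C)[C:8]#[N+:1][O-:9].CO/[CH:5]=[CH:3]/C>>CO[C@H:5]1[C:8](C(C)C)=[N:1][O:9][C@@H:3]1C`. What the drawn structures show can be set out at once. In the first partner the carbon C8 carries an isopropyl group and is drawn with a triple bond to N1, which bears a formal positive charge. N1 in turn is bonded to O9, which bears the formal negative charge. In the second partner the double bond C5-C3 has a methoxy group on C5 and a methyl group on C3, and the two groups are drawn trans across it.

The product `CO[C@H:5]1[C:8](C(C)C)=[N:1][O:9][C@@H:3]1C` is a ring of five atoms. Going round it one meets C5, C8, N1, O9 and C3. Two bonds form: C8-C5 is a new bond between the two carbons, and O9-C3 is a new bond between oxygen and carbon. The carbon with the isopropyl group is thus joined to the carbon with the methoxy group, and the oxygen to the carbon with the methyl group. As drawn, C8-N1 drops to a double bond and C5-C3 drops to a single bond. In the transition state the reacting atoms form a ring of five atoms as well.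

The drawing leaves several things open. Does the path pass through an intermediate or run in a single sweep? Where on it does the transition state lie? How high is the barrier? And how do the two new bonds stand at given points between the two ends?

Two conventions are needed for what comes next: bond orders are Wiberg bond orders in the IAO basis and charges are IAO charges, and unless something else is named, an energy here is an electronic energy at B3LYP-D3(BJ)/def2-SVP in the gas phase, and a barrier is counted from the complex of the two partners.

On the course of the reaction, the path runs in one stage. As to the saddle point, the transition state comes at 34% of the stretch of the path in which the bonds change, and judged by how far the bond changes have come, the transition state is early. The calculation gives a barrier in electronic energy above the complex of the two partners at B3LYP-D3(BJ)/def2-SVP in the gas phase that comes to 19.7 kcal/mol. A single-point evaluation on the same geometry yields a barrier in electronic energy above the complex of the two partners at ωB97M-V/def2-TZVP//B3LYP-D3(BJ)/def2-SVP in the gas phase that comes to 22.8 kcal/mol.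

The two new bonds can each be placed on the path by one marker, the point where its change reaches the midway mark. For the bond between the carbons, C8-C5 is half changed at 44% of the stretch of the path in which the bonds change. For the bond from oxygen, O9-C3 is half changed at 54% of that stretch.

A point lying between these two markers is worth a look, with attention to both distances in the closing ring and to the energy. There, 49% into the stretch of the path in which the bonds change, the electronic energy at B3LYP-D3(BJ)/def2-SVP in the gas phase stands at 16.5 kcal/mol above the complex of the two partners; C8-C5 is 1.98 Å long (bond order 0.55), O9-C3 is 2.18 Å long (0.40).

What remains is the product end of the stretch. The things to look at are again the two new bonds of the ring and where the energy stands relative to the complex. In the computed path, 96% into that stretch the energy stands at -20.9 kcal/mol; C8-C5 is 1.58 Å long (bond order 0.93), O9-C3 is 1.65 Å long (0.82).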